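The bonds to be made and broken in `C[S@:7]([CH2:2][C:8](c1ccoc1)=[CH2:3])=[O:5]>>C[S:7][O:5][CH2:3][C:8](c1ccoc1)=[CH2:2]` are C3-O5, which forms, and C2-S7, which breaks. In the reactant, S7 carries a methyl group, O5 and C2. C2 is joined to C8, which bears the furan ring and the methylene end C3. As drawn, C3-C8 drops to a single bond, C8-C2 rises to a double bond and S7-O5 drops to a single bond. The furan ring on C8 is drawn alike on both sides. As drawn, from left to right, this step is a [2,3]-sigmatropic rearrangement of an allylic sulfoxide or selenoxide (the Mislow-Evans type). The reacting atoms S7, C2, C8, C3 and O5 form a ring of five atoms at the saddle point. That saddle point and the minima on both sides were optimised at B3LYP-D3(BJ)/def2-SVP, and every other level here is a single point on those structures. How high is the barrier at each level? What reaction energy comes with each level?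

The setting, unless another is named: electronic energy, B3LYP-D3(BJ)/def2-SVP, the gas phase, with a barrier measured from the reactant at its lowest located minimum. The calculation gives a barrier of 14.7 kcal/mol at B3LYP-D3(BJ)/def2-SVP in the gas phase, in electronic energy, above the reactant at its lowest located minimum. Removing the dispersion term leaves a barrier of 16.4 kcal/mol at B3LYP/def2-SVP//B3LYP-D3(BJ)/def2-SVP in the gas phase, in electronic energy, above the reactant at its lowest located minimum. One change of basis set brings a barrier of 16.1 kcal/mol at B3LYP-D3(BJ)/6-31G(d)//B3LYP-D3(BJ)/def2-SVP in the gas phase, in electronic energy, above the reactant at its lowest located minimum. A second change of basis set brings a barrier of 20.9 kcal/mol at B3LYP-D3(BJ)/def2-TZVP//B3LYP-D3(BJ)/def2-SVP in the gas phase, in electronic energy, above the reactant at its lowest located minimum. A second functional with the basis set of the geometry yields a barrier of 20.0 kcal/mol at ωB97X-D/def2-SVP//B3LYP-D3(BJ)/def2-SVP in the gas phase, in electronic energy, above the reactant at its lowest located minimum. The final single point comes to a barrier of 21.8 kcal/mol at ωB97X-D/6-311+G(d,p)//B3LYP-D3(BJ)/def2-SVP in the gas phase, in electronic energy, above the reactant at its lowest located minimum.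

For the passage from `C=C(C[S@@](C)=O)c1ccoc1` to `C=C(COSC)c1ccoc1`, the calculation arrives at a -10.6 kcal/mol reaction energy at B3LYP-D3(BJ)/def2-SVP in the gas phase, in electronic energy, between the reactant and the product, each at its lowest located minimum. Removing the dispersion term leaves a -10.7 kcal/mol reaction energy at B3LYP/def2-SVP//B3LYP-D3(BJ)/def2-SVP in the gas phase, in electronic energy, between the reactant and the product, each at its lowest located minimum. The first change of basis set brings a -8.7 kcal/mol reaction energy at B3LYP-D3(BJ)/6-31G(d)//B3LYP-D3(BJ)/def2-SVP in the gas phase, in electronic energy, between the reactant and the product, each at its lowest located minimum. The second brings a 1.8 kcal/mol reaction energy at B3LYP-D3(BJ)/def2-TZVP//B3LYP-D3(BJ)/def2-SVP in the gas phase, in electronic energy, between the reactant and the product, each at its lowest located minimum. The second functional with the basis set of the geometry yields a -12.1 kcal/mol reaction energy at ωB97X-D/def2-SVP//B3LYP-D3(BJ)/def2-SVP in the gas phase, in electronic energy, between the reactant and the product, each at its lowest located minimum. The final single point comes to a -7.8 kcal/mol reaction energy at ωB97X-D/6-311+G(d,p)//B3LYP-D3(BJ)/def2-SVP in the gas phase, in electronic energy, between the reactant and the product, each at its lowest located minimum.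

The shifts of the barrier against the level of the geometry come next, in the same order. At B3LYP-D3(BJ)/def2-SVP, in electronic energy, the D3(BJ) dispersion term lowers the barrier, counted from the reactant at its lowest located minimum, by 1.7 kcal/mol. For the first change of basis set, in electronic energy in the gas phase, the change from B3LYP-D3(BJ)/def2-SVP to B3LYP-D3(BJ)/6-31G(d)//B3LYP-D3(BJ)/def2-SVP raises the barrier, counted from the reactant at its lowest located minimum, by 1.4 kcal/mol. For the second, in electronic energy in the gas phase, the change from B3LYP-D3(BJ)/def2-SVP to B3LYP-D3(BJ)/def2-TZVP//B3LYP-D3(BJ)/def2-SVP raises the barrier, counted from the reactant at its lowest located minimum, by 6.2 kcal/mol. With the second functional and the basis set of the geometry, in electronic energy in the gas phase, the change from B3LYP-D3(BJ)/def2-SVP to ωB97X-D/def2-SVP//B3LYP-D3(BJ)/def2-SVP raises the barrier, counted from the reactant at its lowest located minimum, by 5.3 kcal/mol. For the final single point, in electronic energy in the gas phase, the change from B3LYP-D3(BJ)/def2-SVP to ωB97X-D/6-311+G(d,p)//B3LYP-D3(BJ)/def2-SVP raises the barrier, counted from the reactant at its lowest located minimum, by 7.1 kcal/mol. Outside that comparison, ωB97M-V/def2-TZVP, which benchmarks usually find more accurate, gives this step a barrier of 26.6 kcal/mol and a reaction energy of -0.3 kcal/mol on the same geometries. In solution an allylic sulfoxide is as a rule more stable than its sulfenate, so that rearrangement usually runs slightly uphill.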